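Before any number, ask what is drawn: `C/[N+:3]([O-:8])=[CH:1]/c1cccc(C#N)c1.C[C:2]1=[CH:5]C1>>C[N:3]1[O:8][C@H:5]2C[C@@:2]2(C)[C@@H:1]1c1cccc(C#N)c1`. On the left, C1 carries one hydrogen and a benzene ring with a cyano group in the meta position, and N3 carries a methyl group and the negatively charged O8. In the partner, C2 carries a methyl group and C5 one hydrogen, and both belong to a three-membered ring.

As drawn, from left to right, this step is a 1,3-dipolar cycloaddition of a nitrone to an alkene. The ring that holds the reacting double bond sits under the dipole's middle atom, and the group on that ring's reacting carbon points away from that atom.

The drawing demands two new bonds, C1-C2 and O8-C5. C1-N3 drops to a single bond, and C2-C5 drops to a single bond. The product shows a new ring of five atoms, with nitrogen and oxygen side by side.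

What might the structures alone lead one to expect? The forecaster reasoned from an ordinary pairing of nitrone and alkene. It reasoned that a double bond inside a three-membered ring would lower the barrier and make the reaction much more strongly downhill. The forecaster pictured C2 and C5 already bending at the saddle point in the direction the ring wants. It thought the quaternary carbon at C2 and the lost aryl conjugation at C1 would temper that gain.

How high is the climb, then, and from what zero is it counted? Unless something else is named, an energy here is an electronic energy at ωB97M-V/def2-TZVP on geometries from B3LYP-D3(BJ)/def2-SVP in the gas phase and a barrier is counted from the separated molecules. For this saddle point the calculation gives an 11.4 kcal/mol barrier at ωB97M-V/def2-TZVP//B3LYP-D3(BJ)/def2-SVP in the gas phase, in electronic energy, above the separated molecules. The blind forecast of 11.0 kcal/mol for the barrier in electronic energy above the separated molecules at ωB97M-V/def2-TZVP//B3LYP-D3(BJ)/def2-SVP in the gas phase came out 0.4 kcal/mol too low, which counts as a hit.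

What changes if the count starts elsewhere? For the same saddle point, the calculation has a 17.7 kcal/mol barrier at ωB97M-V/def2-TZVP//B3LYP-D3(BJ)/def2-SVP in the gas phase, in electronic energy, above the complex of the two partners. Counted from the complex of the two partners the barrier in electronic energy at B3LYP-D3(BJ)/def2-SVP in the gas phase is 8.2 kcal/mol higher than counted from the separated molecules. One caution: in a basis of this size each partner borrows the other's basis functions once the two are close, which lowers the complex and the transition state by a few kcal/mol against the separated molecules (basis-set superposition).

How far does the number move when the method changes and the structures stay? One set of structures, the saddle point and the minima on both sides as optimised at B3LYP-D3(BJ)/def2-SVP, gives a barrier in electronic energy above the separated molecules in the gas phase of 6.5 kcal/mol at B3LYP-D3(BJ)/def2-SVP, 17.7 kcal/mol at B3LYP/6-31G(d), 8.4 kcal/mol at M06-2X/6-31G(d), 8.6 kcal/mol at ωB97X-D/def2-SVP and 11.4 kcal/mol at ωB97M-V/def2-TZVP. Taken singly, from B3LYP-D3(BJ)/def2-SVP to B3LYP/6-31G(d)//B3LYP-D3(BJ)/def2-SVP the barrier, counted from the separated molecules, rises by 11.2 kcal/mol; both barriers are in electronic energy in the gas phase. Next, from B3LYP-D3(BJ)/def2-SVP to M06-2X/6-31G(d)//B3LYP-D3(BJ)/def2-SVP the barrier, counted from the separated molecules, rises by 1.9 kcal/mol; both barriers are in electronic energy in the gas phase. The remaining comparison is this: from B3LYP-D3(BJ)/def2-SVP to ωB97X-D/def2-SVP//B3LYP-D3(BJ)/def2-SVP the barrier, counted from the separated molecules, rises by 2.1 kcal/mol; both barriers are in electronic energy in the gas phase.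

What does a surrounding continuum do to the barrier? In the first of the two media, going from the gas phase to a conductor-like polarizable continuum model of toluene at B3LYP-D3(BJ)/def2-SVP, in electronic energy, raises the barrier, counted from the separated molecules, by 1.4 kcal/mol, and going from the gas phase to the SMD (solvation model based on density) continuum model of toluene at B3LYP-D3(BJ)/def2-SVP, in electronic energy, raises the barrier, counted from the separated molecules, by 2.9 kcal/mol. In the second, going from the gas phase to a conductor-like polarizable continuum model of acetonitrile at B3LYP-D3(BJ)/def2-SVP, in electronic energy, raises the barrier, counted from the separated molecules, by 2.6 kcal/mol, and going from the gas phase to the SMD (solvation model based on density) continuum model of acetonitrile at B3LYP-D3(BJ)/def2-SVP, in electronic energy, raises the barrier, counted from the separated molecules, by 3.2 kcal/mol.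

Where does the step lead? The reaction energy is the last thing to pin down, and it too can be counted from two zeros. The step delivers a reaction energy of -51.9 kcal/mol at ωB97M-V/def2-TZVP//B3LYP-D3(BJ)/def2-SVP in the gas phase, in electronic energy, between the separate, relaxed molecules of the two sides. The blind forecast of -48.0 kcal/mol for the reaction energy in electronic energy between the separate, relaxed molecules of the two sides at ωB97M-V/def2-TZVP//B3LYP-D3(BJ)/def2-SVP in the gas phase came out 3.9 kcal/mol too high. The path itself spans a reaction energy of -43.5 kcal/mol at ωB97M-V/def2-TZVP//B3LYP-D3(BJ)/def2-SVP in the gas phase, in electronic energy, between the minima at the two ends of the path. The geometry's own level reports a reaction energy of -35.9 kcal/mol at B3LYP-D3(BJ)/def2-SVP in the gas phase, in electronic energy, between the minima at the two ends of the path.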